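`C[C:7](=O)[N:8](O)[C:2](O)=[O:4]`

C7-O4 has to be made and N8-C7 broken in `C[C:7](=O)[N:8](O)[C:2](O)=[O:4]>>C[C:7](=O)[O:4]/[C:2](O)=[N:8]/O`: what barrier does this step have at two levels of theory on one set of geometries, where does it stand among its class, and what is to be allowed for on a next step of that class?

The steps classed with this one are steps that start from one molecule, taken from two public data sets and computed anew; they share one pattern of bonds with it: a carbon-oxygen bond forms, a carbon-nitrogen bond breaks, a carbon-nitrogen single bond becomes a double bond and a carbon-oxygen double bond becomes a single bond. Of a structure only the changing bonds, and which of them have an atom in common, decide on membership; 10 non-hydrogen atoms is the largest member's size.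

The answer starts at the reactant `C[C:7](=O)[N:8](O)[C:2](=[O:4])O`, one open-chain molecule with N8 at its centre. N8 carries three groups: a hydroxy group, the acetyl group through its carbonyl carbon C7, and the carboxylic acid group through C2. C7 bears a methyl group and a carbonyl oxygen; C2 bears a hydroxy group and the doubly bonded O4. Along the chain O4 stands three bonds from C7. The acetyl group passes from N8 to O4: C7-O4 forms and N8-C7 breaks in the same step. C2-O4 drops to a single bond and N8-C2 rises to a double bond. At the saddle point the reacting atoms C7, O4, C2 and N8 form a ring of four atoms. The product `C[C:7](=O)[O:4]/[C:2](O)=[N:8]/O` has the acetyl group on O4, which now links C7 to C2, and a new double bond between C2 and N8.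

Counted from the minimum at the reactant end of the path: electronic energies, gas phase, geometries from B3LYP-D3(BJ)/def2-SVP throughout. -2.1 kcal/mol: by so much this step's barrier moves from M06-2X/def2-TZVP, 35.2 kcal/mol, to ωB97M-V/def2-TZVP, 33.1 kcal/mol. Eight of ten of the 122 steps of its class computed alike show a move between -3.6 kcal/mol and -1.6 kcal/mol, with a median of -2.3 kcal/mol: this step lies inside that span. The barrier at M06-2X/def2-TZVP with the class's median added came within 1.3 kcal/mol of the barrier at ωB97M-V/def2-TZVP in eight of ten or more of these steps: allow for as much on a next step of the class. This step's own barriers, 35.2 kcal/mol at M06-2X/def2-TZVP and 33.1 kcal/mol at ωB97M-V/def2-TZVP, differ by 2.1 kcal/mol; once the median is added the distance is 0.2 kcal/mol (the sum: 32.9 kcal/mol): within the allowance. This step belongs to the 122 steps counted.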